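`O=c1o[cH:6][cH:5][cH:4][cH:7]1.COC(OC)[CH:3]=[CH2:9]>>COC(OC)[C@H:3]1[C@H:6]2OC(=O)[C@H:7]([CH:4]=[CH:5]2)[CH2:9]1`

`O=c1o[cH:6][cH:5][cH:4][cH:7]1.C1CC1[CH:3]=[CH2:9]>>O=C1O[C@H:6]2[CH:5]=[CH:4][C@@H:7]1[CH2:9][C@H:3]2C1CC1`

The pair shown is made of two reactions of a single class: from left to right as drawn, a Diels-Alder reaction of a 2-pyrone with an alkene each time.

The two structures differ in one group: the dimethoxymethyl member carries a dimethoxymethyl group where the cyclopropyl member carries a cyclopropyl group. On the left-hand side of each reaction stand two molecules. One is the pyrone, a ring in which C6 is bonded to the ring oxygen and C7 to the carbonyl carbon. The other is an alkene with the double bond C3-C9, C9 being its methylene end. On the right-hand side stands one bicyclic molecule, in which three bridges join C6 and C7: the oxygen and carbonyl carbon of the ester group, then C5 and C4, then C3 and C9. The new bonds, in both members, are C7-C9 and C6-C3. C3-C9 drops to a single bond. In the ring, drawn with alternating bonds, C7-C4 and C5-C6 drop to single bonds and C4-C5 rises to a double bond. No pair of atoms loses its bond. The changed group stands on C3 on both sides, and C3 is an atom whose bonds change: on the left it is the alkene carbon bonded to the methylene end, on the right the ring carbon bonded to C6 and C9.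

The four reaction energies are electronic energies, computed at B3LYP-D3(BJ)/def2-SVP; a difference of 1.0 kcal/mol or less is too close to call; above that, the lower reaction energy is the more negative or less positive one; reactants and products keep their gas-phase structures, and the solvent model is applied to these in a single-point calculation; either member's reaction energy is a difference between the separate, relaxed molecules of the two sides: right-hand side less left-hand side.

For the reaction energy in the gas phase the calculation returns -31.0 kcal/mol for the dimethoxymethyl member and -25.5 kcal/mol for the cyclopropyl member; the two differ by 5.5 kcal/mol, with the dimethoxymethyl member the lower.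

In a conductor-like polarizable continuum model of acetonitrile the dimethoxymethyl member shows a reaction energy of -29.5 kcal/mol, the cyclopropyl member one of -24.5 kcal/mol; the difference comes to 5.0 kcal/mol, and the lower value belongs to the dimethoxymethyl member.

The cyclopropyl member's reaction energy less the dimethoxymethyl member's equals the energy of an exchange on paper, in which the cyclopropyl member's reaction runs forwards and the dimethoxymethyl member's backwards.

As the medium changes, the dimethoxymethyl member's reaction energy shifts by +1.5 kcal/mol, the cyclopropyl member's by +1.0 kcal/mol; the difference was +5.5 kcal/mol and becomes +5.0 kcal/mol: a change of 0.5 kcal/mol.

From 125 reactions of this class 178 pairs were formed and counted: this change of medium shifts a reaction energy by 1.0 kcal/mol and the difference within a pair by 0.4 kcal/mol, median sizes; in eight pairs out of ten the difference changes by at most 0.8 kcal/mol; 124 pairs can be ranked in the gas phase, and in the conductor-like model of acetonitrile the ranking is unchanged in 115, reversed in none and lost, as too close, in 9; that count includes this pair.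

For a pair of the class that was not counted, estimate the difference in the conductor-like model of acetonitrile by the one in the gas phase; eight times out of ten the two lie within 0.8 kcal/mol; in 115 of the 124 ranked pairs the lower member stays the same; for a single reaction energy the median shift is 1.0 kcal/mol, two times the difference's 0.4 kcal/mol or more; the accuracy of the continuum model is not what these counts test.

The rule, applied to this pair, misses by 0.5 kcal/mol, within the 0.8 kcal/mol allowed; the ranking is the same both times: the dimethoxymethyl member lies lower in the gas phase and in the conductor-like model of acetonitrile.

How often such an estimate holds was counted on some computed cases of the class; for further cases it may hold less often.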